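Which bonds have to be made and which broken on the way through `CS(=O)(=O)/[CH:4]=[CH:1]/COC/[CH:9]=[CH:7]/[CH:5]=[CH2:6]>>CS(=O)(=O)[C@H:4]1[CH2:6][CH:5]=[CH:7][C@@H:9]2COC[C@@H:1]21`? Two new carbon-carbon bonds form, C6-C4 and C9-C1. Nothing breaks outright: C4-C1 drops to a single bond, C7-C9 drops to a single bond, C6-C5 drops to a single bond, and C5-C7 rises to a double bond.

Where do these atoms stand in the open chain? C4 bears the methylsulfonyl group and is doubly bonded to C1. C1 carries a methylene group, that methylene group is bonded to the oxygen, and a further methylene group links the oxygen to C9. From C9 the chain runs on through C7 and C5 to C6, a methylene end. The carbons C9, C7, C5 and C6 make up a conjugated pair of double bonds, and C4 and C1 hold a separate carbon-carbon double bond.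

What does the new bonding build? The new bond C6-C4 links the methylene end to the carbon bearing the methylsulfonyl group, and the new bond C9-C1 links the two carbons that carry the chain through the oxygen. Walking round C4, C6, C5, C7, C9 and C1 gives a six-membered carbon ring, with C5-C7 as its one carbon-carbon double bond. C9 and C1 are also part of a ring of five atoms: C9, a methylene group, the oxygen, a methylene group and C1. The two rings share C9-C1, so the product is a fused pair of rings.

What else changes as drawn? C6 goes from a methylene end to a ring methylene group, and C4, C9 and C1 each become stereocentres, with the configuration drawn in the product. The methylsulfonyl group stays on C4.

What lies between the two structures? The calculation's saddle point has a cis ring of reacting atoms.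

How high is that pass?

No structure was relaxed in a solvent: each number there rests on single points at the gas-phase geometries and is set against the gas phase; energies are electronic, at B3LYP-D3(BJ)/def2-SVP, the barrier counted from the minimum at the reactant end of the path; 0.5 kcal/mol or less counts as about the same.

In the calculation the closure of C6-C4 and C9-C1 has a barrier of 15.0 kcal/mol in the gas phase.

With the conductor-like model, acetonitrile raises the barrier by 0.4 kcal/mol; toluene raises it by 0.2 kcal/mol: both count as about the same as in the gas phase.

With SMD, acetonitrile raises the barrier by 0.5 kcal/mol; toluene raises it by 0.1 kcal/mol: both count as about the same as in the gas phase.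

Which of the two continuum models is used, the conductor-like one or SMD, moves the barrier by no more than 0.5 kcal/mol for either solvent.

Charges are IAO charges.

The labelled atoms are the carbons C4, C1, C9, C7, C5 and C6 as drawn: C6-C4 and C9-C1 form at them, C5-C7 rises to a double bond, and C6-C5, C7-C9 and C4-C1 each drop to a single bond.

The labelled atoms bear about as much charge, whatever its sign, at the transition state as at the reactant end of the path.

Take 100 steps computed alike whose labelled atoms bear about as much charge, signs aside, at the transition state: acetonitrile in the conductor-like model lowers the barrier in 48 of them, leaves it about the same in 35 and raises it in 17; this step is among the 35 with about the same barrier; in SMD acetonitrile leaves this step's barrier about the same.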